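I begin with the drawing: `C[C:4]#[N+:2][S-:7].c1coc([CH:1]=[O:3])n1>>C[C:4]1=[N:2][S:7][O:3][C@H:1]1c1ncco1`. C4 carries a methyl group and sits in a triple bond to N2. N2 bears the formal positive charge, and S7, bonded to N2, bears the formal negative charge. C1 carries a hydrogen and a five-membered ring that holds oxygen and nitrogen. O3 is doubly bonded to C1 and carries nothing else. For names, partner A is `C[C:4]#[N+:2][S-:7]`, which bears N2, C4 and S7, and partner B is `[O:3]=[CH:1]c1ncco1`, which bears C1 and O3. The step drawn here, read from left to right, is a 1,3-dipolar cycloaddition of a nitrile sulfide to a carbonyl group. This way round is computed here as a rival to the other one; whether partners of these two kinds take it in an experiment is not said here.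

Now I list the changes. Two bonds have to form: C4-C1 and S7-O3. C1-O3 drops to a single bond. C4-N2 is drawn triple on the left and double on the right. The product drawn holds a new five-membered ring. So I have questions. Is there an intermediate on the path? How long are the new bonds at the saddle point? How far has each come? Which partner gives electrons, and what does each partner pay to bend?

I take the path now. The path runs in one stage. The saddle point has 1.96 Å for C4-C1 and 2.39 Å for S7-O3 at the transition state. I set beside them C4-C1 measuring 1.54 Å at the product end of the path and S7-O3 measuring 1.73 Å. Charges are IAO charges and bond orders are Wiberg bond orders in the IAO basis, at B3LYP-D3(BJ)/def2-SVP. I go to the new bonds. C4-C1 has covered 47% of the way to its product bond order at the transition state, and S7-O3 has covered 36% of the way to its product bond order. The two new bonds share a synchronicity of 0.87 at the transition state. The drawn multiple bonds stand at a bond order of 2.02 for C4-N2 at the transition state and a bond order of 1.48 for C1-O3. Where does this point lie between the ends of the path? The saddle point is central. On average the two forming bonds stand at 42% of their change in bond order at the transition state.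

Now the electrons. Partner A has given up 0.27 e of charge at the transition state, and partner B has taken up 0.27 e of charge at the transition state. I compare S7 with a charge of -0.13 e at the reactant end of the path with S7 with a charge of 0.26 e at the transition state. For the orbitals, the gap from the HOMO of partner A to the LUMO of partner B at B3LYP-D3(BJ)/def2-SVP, 3.4 eV, is smaller than the gap from the HOMO of partner B to the LUMO of partner A at B3LYP-D3(BJ)/def2-SVP, 7.4 eV.

Now the energies. The level is ωB97M-V/def2-TZVP//B3LYP-D3(BJ)/def2-SVP in the gas phase and the energies are given in free energy (harmonic, 1 atm), unless something else is named; a barrier is counted from the complex of the two partners. What does bending cost? In the calculation, the electronic distortion energy of partner A at B3LYP-D3(BJ)/def2-SVP in the gas phase, 23.2 kcal/mol, is larger than that of partner B, 11.0 kcal/mol. Against those costs stands an electronic interaction energy of -23.7 kcal/mol between the two distorted partners at the transition state at B3LYP-D3(BJ)/def2-SVP in the gas phase. How high is the climb from the complex? The calculation gives a barrier of 23.9 kcal/mol in free energy (harmonic, 1 atm) above the complex of the two partners at ωB97M-V/def2-TZVP//B3LYP-D3(BJ)/def2-SVP in the gas phase. And where does the step end? It ends with a reaction energy in free energy (harmonic, 1 atm) between the minima at the two ends of the path at ωB97M-V/def2-TZVP//B3LYP-D3(BJ)/def2-SVP in the gas phase that comes to -14.5 kcal/mol.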